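`Cl[C:3]1=[CH:4][CH:8]=[CH:7]C1.O=C/[CH:1]=[CH:9]/c1ccco1`

Look at the substituents first. The diene is a five-membered ring with chlorine on C3, a reacting carbon, and a methylene group linking C3 to C7, the other reacting carbon. The second molecule carries a formyl group on C1 and a furan ring on C9, one group on each end of the C1-C9 double bond. The step as drawn is `Cl[C:3]1=[CH:4][CH:8]=[CH:7]C1.O=C/[CH:1]=[CH:9]/c1ccco1>>O=C[C@@H:1]1[C@@:3]2(Cl)C[C@H:7]([CH:8]=[CH:4]2)[C@H:9]1c1ccco1`.

Two bonds form: C3-C1 and C7-C9. The carbon with the chlorine meets the carbon with the formyl group, and C7 meets the carbon with the furan ring. C4-C8 rises to a double bond. C3-C4, C8-C7 and C1-C9 each drop to a single bond. In the drawn product the methylene group is a one-carbon bridge between C3 and C7, and the chlorine sits on a bridgehead.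

The step drawn here, read from left to right, is a Diels-Alder reaction.

The saddle point and the minima on both sides were optimised at B3LYP-D3(BJ)/def2-SVP in the gas phase. Every other level named below is a single point on those geometries. The saddle point is endo, with the formyl group as reference group, and s-cis, and its reacting atoms form a ring of six atoms.

A chemist planning this step has plain questions. How high is the barrier, what is the reaction energy, and how far do those numbers differ from level to level?

Unless something else is named, barriers are counted from the separated molecules and given in electronic energy, in the gas phase, at B3LYP-D3(BJ)/def2-SVP. The calculation arrives at a barrier that comes to 9.4 kcal/mol above the separated molecules, in electronic energy at B3LYP-D3(BJ)/def2-SVP in the gas phase. For the whole step it has a reaction energy that comes to -20.4 kcal/mol between the separate, relaxed molecules of the two sides, in electronic energy at B3LYP-D3(BJ)/def2-SVP in the gas phase.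

Next comes a change of basis set. What does the saddle point give there? The answer is a barrier that comes to 9.6 kcal/mol above the separated molecules, in electronic energy at B3LYP-D3(BJ)/6-31G(d)//B3LYP-D3(BJ)/def2-SVP in the gas phase. The whole step stands at a reaction energy that comes to -20.2 kcal/mol between the separate, relaxed molecules of the two sides, in electronic energy at B3LYP-D3(BJ)/6-31G(d)//B3LYP-D3(BJ)/def2-SVP in the gas phase. From B3LYP-D3(BJ)/def2-SVP to B3LYP-D3(BJ)/6-31G(d)//B3LYP-D3(BJ)/def2-SVP the barrier, counted from the separated molecules, moves by 0.2 kcal/mol: the two values count as about the same; both barriers are in electronic energy in the gas phase.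

The last level keeps that basis set. What do the same geometries give now? The saddle point comes out with a barrier that comes to 22.2 kcal/mol above the separated molecules, in electronic energy at B3LYP/6-31G(d)//B3LYP-D3(BJ)/def2-SVP in the gas phase. The whole step stands at a reaction energy that comes to -8.9 kcal/mol between the separate, relaxed molecules of the two sides, in electronic energy at B3LYP/6-31G(d)//B3LYP-D3(BJ)/def2-SVP in the gas phase. From B3LYP-D3(BJ)/def2-SVP to B3LYP/6-31G(d)//B3LYP-D3(BJ)/def2-SVP the barrier, counted from the separated molecules, rises by 12.8 kcal/mol; both barriers are in electronic energy in the gas phase.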